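Let us look at what sits where in the step as drawn: `C=C(c1cccc(F)c1)/[CH:2]=[CH:4]\[CH:3]=[CH:8]/[CH3:7]>>C=C(c1cccc(F)c1)[CH2:2]/[CH:4]=[CH:3]\[CH:8]=[CH2:7]`. C7 is a methyl end bonded to C8, and it carries H7. C2 stands at the other end of the chain, bonded to a carbon that bears a terminal methylene group and a fluorinated phenyl ring. We read the changes off the two sides: H7-C7 breaks and H7-C2 forms, C7-C8 and C3-C4 rise to double bonds, and C8-C3 and C4-C2 drop to single bonds.

The step drawn here, read from left to right, is a [1,5]-sigmatropic hydrogen shift.

From the structures one would expect the cost of the climb to lie in H7 partly detaching from the methyl carbon while the framework flattens into a cyclic arrangement. The forecaster reasoned that the aryl-bearing vinyl group next to C2 could delocalize some radical-like character at the saddle point and shave a little off the barrier. The fluorine should be too remote to matter much. The forecaster reasoned that the product would lose one conjugative link, with the long conjugated chain broken into an isolated alkene and a separate diene. The forecaster concluded that the step would be uphill and that this penalty would weigh on the barrier.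

We fix one convention before any energy goes on the board: the level is ωB97M-V/def2-TZVP//B3LYP-D3(BJ)/def2-SVP in the gas phase and the energies are given in electronic energy, unless something else is named; a barrier is counted from the reactant at its lowest located minimum. The calculation gives this shift a 39.9 kcal/mol barrier in electronic energy above the reactant at its lowest located minimum at ωB97M-V/def2-TZVP//B3LYP-D3(BJ)/def2-SVP in the gas phase. The blind forecast of 37.0 kcal/mol for the barrier in electronic energy above the reactant at its lowest located minimum at ωB97M-V/def2-TZVP//B3LYP-D3(BJ)/def2-SVP in the gas phase came out 2.9 kcal/mol too low.

Now we keep the geometries and vary the method: with the saddle point and the minima on both sides kept as optimised at B3LYP-D3(BJ)/def2-SVP, the barrier in electronic energy above the reactant at its lowest located minimum in the gas phase comes to 37.7 kcal/mol at B3LYP-D3(BJ)/def2-SVP, 41.1 kcal/mol at B3LYP/6-31G(d), 39.9 kcal/mol at M06-2X/def2-TZVP, 36.6 kcal/mol at PBE0-D3(BJ)/def2-TZVP and 39.9 kcal/mol at ωB97M-V/def2-TZVP. We can set each of these against the level that built the geometries. Going from B3LYP-D3(BJ)/def2-SVP to B3LYP/6-31G(d)//B3LYP-D3(BJ)/def2-SVP, in electronic energy in the gas phase, raises the barrier, counted from the reactant at its lowest located minimum, by 3.4 kcal/mol. Next on our board, going from B3LYP-D3(BJ)/def2-SVP to M06-2X/def2-TZVP//B3LYP-D3(BJ)/def2-SVP, in electronic energy in the gas phase, raises the barrier, counted from the reactant at its lowest located minimum, by 2.2 kcal/mol. In the other direction, going from B3LYP-D3(BJ)/def2-SVP to PBE0-D3(BJ)/def2-TZVP//B3LYP-D3(BJ)/def2-SVP, in electronic energy in the gas phase, lowers the barrier, counted from the reactant at its lowest located minimum, by 1.1 kcal/mol.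

We add the continuum models at the end, one pair at a time. Going from the gas phase to a conductor-like polarizable continuum model of acetonitrile at B3LYP-D3(BJ)/def2-SVP, in electronic energy, moves the barrier, counted from the reactant at its lowest located minimum, by 0.4 kcal/mol, which counts as about the same. Beside it, going from the gas phase to the SMD (solvation model based on density) continuum model of acetonitrile at B3LYP-D3(BJ)/def2-SVP, in electronic energy, moves the barrier, counted from the reactant at its lowest located minimum, by 0.4 kcal/mol, which counts as about the same. Then comes the other pair: going from the gas phase to a conductor-like polarizable continuum model of toluene at B3LYP-D3(BJ)/def2-SVP, in electronic energy, moves the barrier, counted from the reactant at its lowest located minimum, by 0.2 kcal/mol, which counts as about the same. With it we write down that going from the gas phase to the SMD (solvation model based on density) continuum model of toluene at B3LYP-D3(BJ)/def2-SVP, in electronic energy, moves the barrier, counted from the reactant at its lowest located minimum, by 0.2 kcal/mol, which counts as about the same.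

That leaves the question of where the step leads. The path closes with a reaction energy of 3.9 kcal/mol in electronic energy between the minima at the two ends of the path at B3LYP-D3(BJ)/def2-SVP in the gas phase. The same path shows a reaction energy of 2.4 kcal/mol in electronic energy between the minima at the two ends of the path at ωB97M-V/def2-TZVP//B3LYP-D3(BJ)/def2-SVP in the gas phase. The two sides show a reaction energy of 2.5 kcal/mol in electronic energy between the separate, relaxed molecules of the two sides at ωB97M-V/def2-TZVP//B3LYP-D3(BJ)/def2-SVP in the gas phase. The blind forecast of 5.0 kcal/mol for the reaction energy in electronic energy between the separate, relaxed molecules of the two sides at ωB97M-V/def2-TZVP//B3LYP-D3(BJ)/def2-SVP in the gas phase came out 2.5 kcal/mol too high.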